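Question: how far can the median barrier of a class of reactions stand in for the barrier of one of its members, and how is that judged for the single case treated below?

The answer starts from the drawings. The reactant is `C[N-:1][N+:7](=[C:4](C)C)[CH3:8]`, the product `C[N:1]([N:7]=[C:4](C)C)[CH3:8]`. In the reactant N1 carries a formal negative charge and one methyl group, and its neighbour N7 carries a formal positive charge, the methyl carbon C8 and a double bond to C4. In the product both formal charges are gone and N1 holds two methyl groups, while N7 keeps its double bond to C4 and its bond to N1. Reading one drawing against the other gives the event: C8-N7 breaks and C8-N1 forms. N1 and N7 are bonded to one another, so the methyl carbon moves between two adjacent atoms of a single molecule.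

By what is this reaction grouped with others, and over which of them are the numbers counted? The class is defined by the bonds that form, break and change their bond order (C8-N1 forms, C8-N7 breaks, and C4-N7 changes its bond order), by one reactant molecule and by the RGD1 data set, computed anew at B3LYP-D3(BJ)/def2-SVP; nothing else is shared by rule. The numbers of the class are counted over 38 of the reactions of this class from the RGD1 data set that we have computed anew, each with a path of our own that joins its two ends.

Before the median is used, the question is how close such an estimate comes when it is tried on reactions whose barriers have been calculated. For the energies, what follows is electronic energy at ωB97M-V/def2-TZVP on geometries from B3LYP-D3(BJ)/def2-SVP in the gas phase wherever nothing else is named, with each barrier counted from the minimum at the reactant end of the path. The test of the card gives a mean absolute error of 16.0 kcal/mol for the card's own estimate of the barrier in electronic energy (the median of the other members), each member left out in turn. As a count of close hits, for 11% of the members the left-out estimate lies within two kcal/mol of the calculated barrier.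

Where does the middle of the class lie, and where its bottom end? The anchor is a median barrier of the class of 57.8 kcal/mol in electronic energy above the minimum at the reactant end of the path. Beside it stands a 10th-percentile barrier of the class of 24.8 kcal/mol.

What does the card say for the present case? Here the class card's estimate of 57.2 kcal/mol for the barrier in electronic energy above the minimum at the reactant end of the path at ωB97M-V/def2-TZVP//B3LYP-D3(BJ)/def2-SVP in the gas phase, made without this reaction, came out 1.4 kcal/mol too low.

Now the case itself. The path through the saddle point has a barrier of 58.6 kcal/mol in electronic energy above the minimum at the reactant end of the path at ωB97M-V/def2-TZVP//B3LYP-D3(BJ)/def2-SVP in the gas phase. Between its two ends lies a reaction energy of -28.7 kcal/mol in electronic energy between the minima at the two ends of the path at ωB97M-V/def2-TZVP//B3LYP-D3(BJ)/def2-SVP in the gas phase. As for the place of the saddle point on the path, the transition state is central.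

The same method can be tried on geometry. How long are the two bonds of the migrating carbon at the saddle points of the class? For the forming bond the card has a 10th-percentile C8-N1 length of 1.57 Å at the transition states of the class. For the breaking bond it has a 10th-percentile C8-N7 length of 1.58 Å and a 90th-percentile C8-N7 length of 2.02 Å. What follows for this reaction? For the new bond, the class card's estimate of 1.72 Å for C8-N1 at the transition state, made without this reaction, came out 0.26 Å too short. For the old bond, the class card's estimate of 1.74 Å for C8-N7 at the transition state, made without this reaction, came out 0.05 Å too short. In the optimised saddle point of this reaction, C8-N1 at the transition state, 1.98 Å, is longer than C8-N7, 1.79 Å.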